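`C#[C:1][N:2](C)[C:8](C)=[O:4]`

Three groups sit on N2 in the reaction `C#[C:1][N:2](C)[C:8](C)=[O:4]>>C#[C:1][O:4]/[C:8](C)=[N:2]/C`: an ethynyl group through C1, a methyl group, and an acetyl group through C8. The steps of one class all share one pattern of changing bonds between the same elements; in this step a carbon-oxygen bond forms, a carbon-nitrogen bond breaks, a carbon-nitrogen single bond becomes a double bond and a carbon-oxygen double bond becomes a single bond; the members are steps that start from one molecule, taken from two public data sets and computed anew. Of a structure only the changing bonds, and which of them have an atom in common, decide on membership; 10 non-hydrogen atoms is the largest member's size. The reactant is a tertiary amide: C8 bears a methyl group and the double-bonded oxygen O4, and N2 is its amide nitrogen. C1 is the inner carbon of the ethynyl group, triply bonded to the terminal carbon and singly bonded to N2. No hydrogen sits on any of the four reacting atoms, and neither structure carries a formal charge. O4 and C1 stand at the two ends of the chain O4, C8, N2, C1 and share no bond in the reactant. The step carries the ethynyl group from N2 to O4: C1-O4 forms, N2-C1 breaks, N2-C8 rises to a double bond and C8-O4 drops to a single bond. At the saddle point C1, N2, C8 and O4 form a ring of four atoms. The product is an imidate and an isomer of the reactant, in which O4 bears the ethynyl group and C8, and N2 bears its methyl group and the new double bond to C8. The geometries come from B3LYP-D3(BJ)/def2-SVP; the barriers, electronic energies in the gas phase, count from the minimum at the reactant end of the path. -0.6 kcal/mol: by so much this step's barrier moves from B3LYP-D3(BJ)/def2-SVP, 59.4 kcal/mol, to ωB97M-V/def2-TZVP, 58.8 kcal/mol. Over 122 steps of the class, computed alike, that change has a median of -1.3 kcal/mol; its middle eight tenths run from -2.6 kcal/mol to +2.0 kcal/mol: this step lies inside that span. The class's median move, -1.3 kcal/mol, is smaller than the allowance, so it is the allowance that counts; the barrier at ωB97M-V/def2-TZVP of a next step computed alike is estimated by its barrier at B3LYP-D3(BJ)/def2-SVP with the class's median added, give or take 3.3 kcal/mol: eight of ten or more of the counted steps lay inside. With nothing added this step's barriers at B3LYP-D3(BJ)/def2-SVP and at ωB97M-V/def2-TZVP lie 0.6 kcal/mol apart; the sum with the median, 58.1 kcal/mol, is 0.7 kcal/mol off, within the allowance; on this step the median added makes the miss larger, not smaller. This step belongs to the 122 steps counted.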